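A: The forecaster had the structures, the bonds that change, the level and the medium. It saw no number of the calculation.

B: Which structures?

A: This step: `n12ccc[n:8]c1nc(NC(C)(C)C)c2-c1ccc(cc1)C#N.[CH3:5][Br:1]>>c1cn2c(-c3ccc(C#N)cc3)c(NC(C)(C)C)nc2[n+:8](c1)[CH3:5].[Br-:1]`.

B: As drawn, the step is a displacement of halide from an alkyl halide by a pyridine-type nitrogen.

A: N8 belongs to the six-membered ring of the fused bicycle, and the five-membered ring carries the tert-butylamino group and the cyanophenyl group. N8-C5 forms and C5-Br1 breaks. Two neutral molecules stand on the left, a cation and a bromide anion on the right.

B: What did the forecaster make of N8?

A: The forecaster judged N8 to be a good nucleophile for this class. It reasoned that the bridgehead nitrogen and the fused ring with its amino group would push density toward N8. It thought the cyanophenyl group should withdraw only slightly.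

B: And the charges that appear on the right?

A: The forecaster argued that only the attraction between the ions would stabilise that separation. It expected an electronic barrier below that of a plain pyridine.

B: Electronic energy is one thing. What about free energy?

A: The forecaster assumed that bringing the two molecules together would add a free-energy cost on top.

B: What geometry did it picture?

A: It pictured a product-like transition state. The forecaster reasoned that the bromide would carry real charge only with the new bond advanced. It expected C5-Br1 to be strongly stretched and N8-C5 to be fairly short.

B: What comes out of the calculation?

A: The neural network potential OrbMol v2 yielded both geometries and energies. The measure is gas-phase free energy (1 atm, 298 K, low modes after Grimme), from the separated molecules, unless said otherwise.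

B: How high is the climb?

A: The step has a 41.7 kcal/mol barrier. The blind guess of 29.0 kcal/mol for the barrier was 12.7 kcal/mol too low. One starting conformer stands behind the barrier.

B: And the transition state itself?

A: The structure has an angle N8-C5-Br1 of 179° at the saddle point. Charges and Wiberg bond orders were taken from GFN2-xTB. Alongside stand N8-C5 with a bond order of 0.47 at the saddle and C5-Br1 with a bond order of 0.45.

B: Now the distances, with N8-C5 on its own.

A: Computed, the geometry shows N8-C5 of length 1.87 Å at the transition state. The forecast of 2.03 Å for N8-C5 was 0.16 Å too long. Next comes N8-C5 at 1.49 Å in the path's last minimum.

B: And C5-Br1?

A: The computation returns C5-Br1 measuring 1.94 Å at the start of the path and C5-Br1 at 2.54 Å at the saddle. The guess of 2.48 Å for C5-Br1 lay 0.06 Å too short. The potential imitates ωB97M-V in def2-TZVPD.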